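Which bonds change in the step `O=[C:7]=[C:2](Cl)Cl.CCC(=O)C(C)(C)[C:1]#[CH:8]>>CCC(=O)C(C)(C)[C:1]1=[CH:8][C:2](Cl)(Cl)[C:7]1=O`, and what margin belongs on a further step of its class? The step drawn here, read from left to right, is a [2+2] cycloaddition of a ketene with an alkyne to a cyclobutenone. The bonds to be made are C2-C8 and C7-C1, and no pair of labelled atoms comes apart. The two partners are dichloroketene, `O=[C:7]=[C:2](Cl)Cl`, and the terminal alkyne `[CH:8]#[C:1]C(C)(C)C(=O)CC`. In the ketene, C7 carries the oxygen and is doubly bonded to C2, which bears both chlorine atoms. In the alkyne, C8 is the end carbon and holds one hydrogen, while C1, triply bonded to it, carries the side chain. That chain begins with a carbon bearing two methyl groups, and this carbon is joined to a ketone carbonyl whose other side carries an ethyl group. The product `CCC(=O)C(C)(C)[C:1]1=[CH:8][C:2](Cl)(Cl)[C:7]1=O` contains a ring of four carbon atoms. C2-C8 is a new bond between the carbon with the two chlorine atoms and the carbon with the hydrogen. C7-C1 is a new bond between the ring carbonyl carbon and the carbon with the side chain. C2-C7 drops to a single bond. C1-C8, triple in the alkyne, is the ring's double bond in the product. All energies are electronic energies in the gas phase; each reaction energy is taken between the separate, relaxed molecules of the two sides; the geometries come from B3LYP-D3(BJ)/def2-SVP and stay the same at both levels. The reaction energy of this step is -58.8 kcal/mol at B3LYP-D3(BJ)/def2-SVP, -56.0 kcal/mol at ωB97M-V/def2-TZVP: a shift of +2.8 kcal/mol. Within the class, over 108 counted steps, the shift has a median of +2.4 kcal/mol, eight of ten from +0.3 kcal/mol to +3.7 kcal/mol; among those counted, this step lies inside that span. For a further step in this class, the class's rule gives that step's reaction energy at ωB97M-V/def2-TZVP as the one at B3LYP-D3(BJ)/def2-SVP plus 2.4 kcal/mol, usually to within 2.1 kcal/mol, that span's farthest reach from its median; it is the shift's spread that the margin measures: how near either level comes to the true value is another matter; the margin, 2.1 kcal/mol, is more than half of the median's 2.4 kcal/mol: the rule tells which way the reaction energy shifts rather than by how much. Worked on this step, -58.8 kcal/mol plus 2.4 kcal/mol makes -56.4 kcal/mol; the calculation at ωB97M-V/def2-TZVP has -56.0 kcal/mol, a gap of 0.4 kcal/mol, inside the margin; taken over unchanged, the value at B3LYP-D3(BJ)/def2-SVP would lie 2.8 kcal/mol from the one at ωB97M-V/def2-TZVP.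

How often such an estimate holds was counted on some computed cases of the class; for further cases it may hold less often.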